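Question: the enyne `[CH:8]#[C:1][C:7](C)=C(N)N` can close a three-membered ring, computed here along two paths whose drawings differ only in the configuration at C7; how do the two barriers compare? The two paths are one and the same reaction, which gives both enantiomers, and any gap between their numbers comes only from the shapes of the structures computed, not from the hand drawn.

Start with what the drawn structures show. C7 carries a methyl group, the alkyne carbon C1, and a double bond to a carbon that bears two amino groups. C1 is triply bonded to C8, the terminal carbon with its hydrogen. With labels the starting structure reads `C[C:7](=C(N)N)[C:1]#[CH:8]`. It has no stereocentre. In both paths the new bond C7-C8 forms, and C7, C1 and C8 end up in a ring of three atoms. In the drawn product the triple bond C1-C8 drops to a double bond, the double bond from C7 to the diamino carbon drops to a single bond, a C-N bond rises to a double bond, C1 carries a formal negative charge, and the diamino carbon has become part of a cationic group with a formal positive charge on nitrogen. C7 now has four different neighbours and is a stereocentre. Path 2 leads to `C[C@@]1(C(N)=[NH2+])[C-]=C1`, path 1 to `C[C@]1(C(N)=[NH2+])[C-]=C1`. The two products are drawn as mirror images, but the hand drawn is arbitrary.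

What would one say from the structures alone? The forecaster reasoned that the starting molecule is achiral, or at worst a pair of mirror-image conformers of equal energy. It reasoned that the two ways of closing the ring are mirror images of each other, so that the two transition states should be enantiomers. With no chiral influence around, the forecaster expected that the two barriers would be the same apart from numerical noise of the optimisation.

Before any energy, the convention: unless something else is named, an energy here is an electronic energy at ωB97M-V/def2-TZVP on geometries from B3LYP-D3(BJ)/def2-SVP in the gas phase, and a barrier is counted from the minimum at the reactant end of the path. On the barriers, the blind forecast that the two barriers would come out about the same holds: the barrier in electronic energy above the minimum at the reactant end of the path at ωB97M-V/def2-TZVP//B3LYP-D3(BJ)/def2-SVP in the gas phase on path 1, 55.5 kcal/mol, and that on path 2, 55.8 kcal/mol, are about the same.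

Now follow each path to its saddle point, where the reacting atoms form a ring of three atoms. The optimised structure has a C7-C8 distance of 2.01 Å at the transition state of path 2. Its counterpart shows a C7-C8 distance of 2.01 Å at the transition state of path 1. Set side by side, C7-C8 at the transition state of path 1, 2.01 Å, and that bond at the transition state of path 2, 2.01 Å, are about the same. A note on terms for how far the bonds have changed: by bond order is meant the Wiberg bond order in the IAO basis, at B3LYP-D3(BJ)/def2-SVP. As to the position along the path, the transition state is early in both paths.

The product side comes next. In the calculation, the reaction energy in electronic energy between the minima at the two ends of the path at ωB97M-V/def2-TZVP//B3LYP-D3(BJ)/def2-SVP in the gas phase on path 1, 38.4 kcal/mol, and that on path 2, 38.5 kcal/mol, are about the same.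

On the geometries' own method, path 2 has a barrier on path 2 of 58.2 kcal/mol in electronic energy above the minimum at the reactant end of the path at B3LYP-D3(BJ)/def2-SVP in the gas phase. Path 1 has a barrier on path 1 of 58.2 kcal/mol in electronic energy above the minimum at the reactant end of the path at B3LYP-D3(BJ)/def2-SVP in the gas phase.

That leaves the answer to the question. For the gap, the barrier in electronic energy above the minimum at the reactant end of the path at ωB97M-V/def2-TZVP//B3LYP-D3(BJ)/def2-SVP in the gas phase of path 2 and that of path 1 lie 0.3 kcal/mol apart, which counts as about the same. The verdict of the calculation is that path 1 and path 2 lie close together, and as they are the same reaction there is no winner to name.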